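In `N#Cc1cccc([N+:3]#[C-:9])c1.Cl[c:10]1[n:5][n:4][c:6](Cl)[n:1][n:7]1>>N#Cc1cccc([N:3]=[C:9]2[C@:10]3(Cl)[N:5]=[N:4][C@@:6]2(Cl)[N:1]=[N:7]3)c1` the forecaster pictured one carbon atom adding across a ring. The step drawn here, read from left to right, is a [4+1] cycloaddition of an isocyanide to a 1,2,4,5-tetrazine. Partner A is `[C-:9]#[N+:3]c1cccc(C#N)c1`, which bears N3 and C9, and partner B is `Cl[c:10]1[n:5][n:4][c:6](Cl)[n:1][n:7]1`, which bears N1, N4, N5, C6, N7 and C10.

What can be read off the drawing before anything else? The ring of partner B has six atoms, four nitrogens and two carbons, and C10 and C6 stand opposite each other with one chlorine each. C9 is the terminal atom of the isocyanide group of partner A, and N3 links it to a benzene ring that also bears a cyano group. Two bonds form, C9-C10 and C9-C6, and nothing is drawn as breaking. In the product C9 bridges C10 and C6, and N3 is double-bonded to C9.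

What would such a step cost? The forecaster reasoned that the two chlorine atoms would make the ring a good acceptor for attack by C9. It thought that the cyano group on the aryl ring would dampen that attack somewhat. The forecaster judged that losing the delocalization of the ring would be costly. It thought that building the bicyclic framework would add to that cost. Those costs should decide the height of the barrier.

How should the two new bonds compare? The forecaster reasoned that the symmetry of the ring would keep them nearly in step. It guessed that each one would stand nearer a full single bond than a nonbonded contact. And where on the path should the saddle point lie? The forecaster reasoned that C10 and C6 would be pyramidalizing with the azo bonds still unlocalized, and that the saddle point would sit in the middle of the path.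

That is the forecast; what has the calculation to say, one question at a time? How long are the two forming bonds at the top of the climb? The calculation has C9-C10 measuring 2.04 Å at the transition state. The forecast of 2.15 Å for C9-C10 turned out 0.11 Å too long, which counts as a hit. The optimised structure also has C9-C6 measuring 2.03 Å. The forecast of 2.17 Å for C9-C6 turned out 0.14 Å too long, which counts as a hit.

A length needs a reference: what do the finished bonds measure? The product has C9-C10 measuring 1.57 Å at the product end of the path and C9-C6 measuring 1.56 Å.

A second measure is needed: by bond order is meant the Wiberg bond order in the IAO basis, by charge the IAO charge, at B3LYP-D3(BJ)/def2-SVP. Here the forming bonds show a C9-C10 bond order of 0.37 at the transition state and a C9-C6 bond order of 0.38. What share of the whole change is that? C9-C10 has made 44% of its change in bond order, and C9-C6 has made 43% of its change in bond order. The two bonds carry a synchronicity of 1.00 at the transition state. Where does that place the saddle point on the path? The blind forecast that the transition state would be central holds: the saddle point is central.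

Does the ring respond at the same point? Around C10 the structure shows a C10-N7 bond order of 1.19 at the transition state and a C10-N5 bond order of 1.19. Around C6 stand an N1-C6 bond order of 1.19 and a C6-N4 bond order of 1.19. Between the nitrogens the ring has an N7-N1 bond order of 1.60 and an N4-N5 bond order of 1.59.

Has charge moved between the partners by then? Partner A has given up 0.22 e of charge at the transition state, and partner B has taken up 0.22 e of charge at the transition state. Where does it show on the atoms? The path opens with -0.09 e on C9 at the reactant end of the path and reaches 0.10 e on C9 at the transition state. Partner B opens with 0.19 e on C10 at the reactant end of the path and reaches 0.15 e on C10 at the transition state. Opposite that atom the ring opens with 0.19 e on C6 at the reactant end of the path and reaches 0.15 e on C6 at the transition state.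

The energy remains to be asked about. One convention has to be fixed for it: unless something else is named, an energy here is a free energy (harmonic, 1 atm) at ωB97M-V/def2-TZVP on geometries from B3LYP-D3(BJ)/def2-SVP in the gas phase and a barrier is counted from the complex of the two partners. How do the two ends of the path compare? The calculation gives a reaction energy of 5.2 kcal/mol between the minima at the two ends of the path, in free energy (harmonic, 1 atm) at ωB97M-V/def2-TZVP//B3LYP-D3(BJ)/def2-SVP in the gas phase. And how high is the climb itself? Computed for this step is a barrier of 23.1 kcal/mol above the complex of the two partners, in free energy (harmonic, 1 atm) at ωB97M-V/def2-TZVP//B3LYP-D3(BJ)/def2-SVP in the gas phase. The blind forecast of 27.0 kcal/mol for the barrier in free energy (harmonic, 1 atm) above the complex of the two partners at ωB97M-V/def2-TZVP//B3LYP-D3(BJ)/def2-SVP in the gas phase turned out 3.9 kcal/mol too high.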